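`C[SiH:2](C)[CH2:9][CH:3]=[O:6]>>C[SiH:2](C)[O:6][CH:3]=[CH2:9]`

`CC(=O)[C:3](=[O:6])[CH2:9][SiH:2](C)C>>CC(=O)[C:3]([O:6][SiH:2](C)C)=[CH2:9]`

The two reactions drawn here belong to one class: read from left to right, each is a 1,3-shift of a silyl group from carbon to oxygen.

Both reactions share one reacting core: silicon Si2, which carries two methyl groups and one hydrogen, is attached through the methylene carbon C9 to the carbonyl carbon C3, whose oxygen is O6. The bond Si2-O6 forms and the bond Si2-C9 breaks. C9-C3 rises to a double bond and C3-O6 drops to a single bond. The hydrogen member starts from an aldehyde, with a hydrogen on C3. The acetyl member starts from a diketone with adjacent carbonyl groups, with an acetyl group on C3 in place of that hydrogen. This one changed group stands directly on C3, the middle atom of the chain C9, C3, O6, next to both atoms that bond to Si2. Each product is a silyl enol ether with a terminal methylene at C9, and the acetyl member's product keeps its acetyl group on C3.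

Two barriers that lie 1.0 kcal/mol or less apart count as too close to call; electronic energy and the gas phase hold for every barrier here; the two barriers have one kind of zero: the reactant at its lowest located minimum; the energies at both levels rest on the geometries optimised at B3LYP-D3(BJ)/def2-SVP.

At B3LYP-D3(BJ)/def2-SVP, the hydrogen member has a barrier of 35.0 kcal/mol and the acetyl member one of 36.6 kcal/mol; the hydrogen member's is the lower by 1.6 kcal/mol.

At B3LYP-D3(BJ)/def2-TZVP one finds a barrier of 33.9 kcal/mol for the hydrogen member and of 34.9 kcal/mol for the acetyl member; the gap, 1.0 kcal/mol, is too close to call.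

The hydrogen member's barrier moves by -1.1 kcal/mol from B3LYP-D3(BJ)/def2-SVP to B3LYP-D3(BJ)/def2-TZVP, the acetyl member's by -1.7 kcal/mol; taken as the acetyl member's barrier less the hydrogen member's, the gap is +1.6 kcal/mol at B3LYP-D3(BJ)/def2-SVP and +1.0 kcal/mol at B3LYP-D3(BJ)/def2-TZVP, a move of 0.6 kcal/mol.

With 196 pairs of 185 reactions of this class counted, a gap moves by 0.4 kcal/mol in the median where a barrier moves by 1.6 kcal/mol (sizes alone), and by 0.7 kcal/mol or less in eight pairs of ten; where the gap is called at B3LYP-D3(BJ)/def2-SVP, in 127 pairs, the order holds at B3LYP-D3(BJ)/def2-TZVP in 115, turns in none and is too close to call in 12; the count holds this pair too.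

Where a further pair of the class comes in, the estimate of the gap at B3LYP-D3(BJ)/def2-TZVP is the gap at B3LYP-D3(BJ)/def2-SVP, to within 0.7 kcal/mol in eight cases of ten; the barriers themselves move at least twice as far: 1.6 kcal/mol in the median against 0.4 kcal/mol; these numbers leave aside how near either level comes to the truth.

This pair's gap moves by 0.6 kcal/mol, within the 0.7 kcal/mol that eight of ten keep; the pair's order, called at B3LYP-D3(BJ)/def2-SVP, comes too close to call at B3LYP-D3(BJ)/def2-TZVP.

How often such an estimate holds was counted on some computed cases of the class; for further cases it may hold less often.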